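Exam question: trace the step `C=CC[N:3]=[N+:4]=[N-:9].Clc1cccc([C:6]#[CH:8])c1>>C=CC[n:3]1[n:4][n:9][c:6](-c2cccc(Cl)c2)[cH:8]1` along its path from the reactant end to the product end, and say how high its barrier is.

At the reactant end stand two separate molecules, the azide `C=CC[N:3]=[N+:4]=[N-:9]` and the alkyne `Clc1cccc([C:6]#[CH:8])c1`. In the azide, the allyl group is attached to N3, and the nitrogen chain runs N3, N4, N9, with a formal positive charge on N4 and a formal negative charge on N9. In the alkyne, a triple bond joins C6 and C8; C6 carries the chlorinated benzene ring and C8 carries the terminal hydrogen. At this end, no bond joins the two molecules. The step drawn here, read from left to right, is a 1,3-dipolar cycloaddition of an azide to an alkyne.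

The drawing asks for two new bonds: N3-C8 forms, and N9-C6 forms. N3, N4, N9, C6 and C8 then make up a five-membered ring with three nitrogens and two carbons, in the product `C=CC[n:3]1[cH:8][c:6](-c2cccc(Cl)c2)[n:9][n:4]1`. The allyl group stays on N3, the benzene ring stays on C6 and the hydrogen stays on C8. The carbon-carbon double bond of the allyl group is drawn unchanged on both sides.

What the drawing leaves open are the distances and the heights along the path. For the numbers that come now, the level is B3LYP-D3(BJ)/def2-SVP in the gas phase, the energies are given in electronic energy and a barrier is counted from the complex of the two partners, unless something else is named. Bond orders are Wiberg bond orders in the IAO basis and charges are IAO charges.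

The atoms to look at are N3 and C8, and N9 and C6. On the computed path, the point at 1% of the stretch of the path in which the bonds change has an electronic energy at B3LYP-D3(BJ)/def2-SVP in the gas phase of 13.6 kcal/mol above the complex of the two partners, with 2.43 Å for N3-C8 (bond order 0.08), 2.61 Å for N9-C6 (0.06).

Where does the transition state lie? The transition state lies at 30% of the stretch of the path in which the bonds change.

How high is the barrier? The calculation gives a 19.5 kcal/mol barrier in electronic energy above the complex of the two partners at B3LYP-D3(BJ)/def2-SVP in the gas phase. Beside it stands a 23.4 kcal/mol barrier in electronic energy above the complex of the two partners at ωB97M-V/def2-TZVP//B3LYP-D3(BJ)/def2-SVP in the gas phase.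

How much of their change in bond order have the two forming bonds made at the transition state? The two forming bonds have made 21% of their change in bond order at the transition state, on average: by that measure (under 40% early, over 60% late) it is early; where it lies on the way, in per cent of the stretch, is another measure.

In the calculation, the path runs in one stage.

The bonds to look at now are N3-C8 and N9-C6. Then comes the next stop on the computed path: the point at 75% of the stretch of the path in which the bonds change has an electronic energy at B3LYP-D3(BJ)/def2-SVP in the gas phase of 19.6 kcal/mol below the complex of the two partners, with 1.62 Å for N3-C8 (bond order 0.96), 1.74 Å for N9-C6 (0.91).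

From the point at 75% of that stretch the energy has 51.3 kcal/mol yet to fall to the minimum at the product end of the path. The computed step has a reaction energy that comes to -70.9 kcal/mol in electronic energy between the minima at the two ends of the path at B3LYP-D3(BJ)/def2-SVP in the gas phase.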